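`CCCC[C@:4]1([Cl:2])[N:3]=[N:7]1`

The two bonds that have to break are C4-N3 and C4-N7, both within the ring of the reactant, in the reaction `CCCC[C@:4]1([Cl:2])[N:3]=[N:7]1>>CCCC[C:4][Cl:2].[N:3]#[N:7]`. The step drawn here, read from left to right, is a loss of dinitrogen from a diazirine to a carbene. The reactant, `CCCC[C@:4]1([Cl:2])[N:3]=[N:7]1`, is a neutral molecule with a three-membered ring of C4, N3 and N7. N3 and N7 are joined to each other by a double bond, and each is joined to C4 by a single bond. C4 is the one carbon atom of the ring. It has four single bonds: two to the ring nitrogen atoms, one to Cl2, and one to the end of an unbranched butyl chain. C4 carries no hydrogen atom. The four carbon atoms of the chain are unlabelled, and none of the chain's bonds changes in the step. N3 and N7 bear no substituent, and Cl2 is a terminal atom bonded to C4 alone. One molecule gives two. With C4-N3 and C4-N7 broken, the ring is gone, and N3 and N7 leave as dinitrogen, `[N:3]#[N:7]`, where N3-N7 rises to a triple bond. The other product, `CCCC[C:4][Cl:2]`, is the carbene: C4 now bears two substituents, Cl2 and the butyl chain, and C4-Cl2 is drawn as a single bond on both sides of the arrow. Geometries from B3LYP-D3(BJ)/def2-SVP; on them electronic energies in the gas phase, barriers from the reactant at its lowest located minimum. 34.5 kcal/mol at B3LYP/def2-SVP, 34.7 kcal/mol at B3LYP-D3(BJ)/def2-SVP: this step's barrier moves by +0.2 kcal/mol between the two. That move has a median of -0.2 kcal/mol in its class (56 steps computed alike) and runs from -0.9 kcal/mol to +0.7 kcal/mol in eight of ten: this step lies inside that span. A small median move, -0.2 kcal/mol: what counts on a next step of this class computed alike is the allowance, 0.9 kcal/mol around the barrier at B3LYP/def2-SVP with the median added: it held in eight of ten or more of these steps. On this step itself 34.5 kcal/mol with the median added gives 34.3 kcal/mol, 0.4 kcal/mol from the 34.7 kcal/mol at B3LYP-D3(BJ)/def2-SVP: within that allowance; taken as it is, the barrier at B3LYP/def2-SVP misses that at B3LYP-D3(BJ)/def2-SVP by 0.2 kcal/mol; this step is one of the 56 steps counted.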